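Question: which bonds change between which atoms in `C[C:5]#[N+:9][C-:1](C1CCC1)[C:3](C)=[O:8]>>C[c:5]1[n:9][c:1](C2CCC2)[c:3](C)[o:8]1`, and what barrier does the step carry? As drawn, from left to right, this step is a ring closure of a C-acyl nitrile ylide to an oxazole.

C1, the carbon with the formal negative charge, carries a cyclobutyl group and is bonded to C3 and to N9. C3 is the carbonyl carbon of an acetyl group: it bears a methyl group and a double bond to O8. N9 bears the formal positive charge and is triple-bonded to C5, and C5 carries the second methyl group. The reactant is an open chain of five heavy atoms, O8, C3, C1, N9 and C5, with O8 and C5 at its two ends. Reactant and product are isomers, and the product is neutral with both formal charges gone. The one bond that forms is C5-O8, and it closes the five-membered ring of the product. C3-O8 drops to a single bond. C1-C3 rises to a double bond. C5-N9, a triple bond in the reactant, drops to a double bond.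

A solvent model enters by single points alone, on the geometries optimised in the gas phase; a barrier is counted from the reactant at its lowest located minimum; all barriers rest on electronic energies from B3LYP-D3(BJ)/def2-SVP. The barrier of this step is 4.1 kcal/mol in the gas phase, 4.6 kcal/mol in a conductor-like polarizable continuum model of toluene: a change of +0.5 kcal/mol. In the class as counted, 38 steps, the same change of medium shifts the barrier by +0.6 kcal/mol in the median, and by +0.3 kcal/mol to +0.9 kcal/mol in eight of ten; this step belongs to those counted and lies within that span. Should a further step of the class come up, to get the barrier in the conductor-like model of toluene, add 0.6 kcal/mol to the one in the gas phase; the margin that goes with the estimate is 0.3 kcal/mol, the farthest that the span runs from its median; what the margin covers is the shift's spread among the counted steps, not a model's error. Carried out on this step, the rule gives 4.1 kcal/mol plus 0.6 kcal/mol, that is 4.7 kcal/mol, beside 4.6 kcal/mol computed in the conductor-like model of toluene; the two lie 0.1 kcal/mol apart, inside the margin; with nothing added the gap would be 0.5 kcal/mol.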